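How high is the barrier of the step `CC(C)[C:2]([C:1]1=[C:4]([CH3:5])CCCC1)=[O:8]>>CC(C)/[C:2](=[C:1]1\CCCC[C:4]1=[CH2:5])[OH:8]`, and what does its transition state look like?

Seeing the structures, the forecaster thought that H5 would travel from the methyl carbon C5 to the carbonyl oxygen O8 through a cyclic arrangement of C5, C4, C1, C2, O8 and H5 itself. As drawn, from left to right, this step is a [1,5] sigmatropic shift of hydrogen from a methyl group, cis to the carbonyl group, to the oxygen of an enone or enal, giving a dienol.

The reactant holds a six-membered carbon ring. C1 and C4 share the ring double bond. C4 carries the methyl carbon C5, and C1 carries the carbonyl carbon C2, which also bears O8 and an isopropyl group. In the product, C5 stands as an exocyclic methylene on C4, C2 is doubly bonded to the ring carbon C1, and O8 carries the former H5 as a hydroxyl group. H5-O8 forms and H5-C5 breaks in the same step. C5-C4 rises to a double bond, and so does C1-C2. C4-C1 drops to a single bond, and so does C2-O8.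

The forecaster reasoned that the hydrogen had to bridge two atoms that stood well apart, and that this transfer would have an intrinsic cost. It judged that the dienol would be less stable than the conjugated ketone, so that the step would be uphill. The forecaster argued that this uphill energy would push the transition state toward the product side. At the transition state the forecaster expected H5-C5 to be stretched well beyond its normal length. It expected H5-O8 to be still long and H5 to stand roughly midway. The forecaster pictured the heavy-atom skeleton already reorganized toward the diene. The forecaster concluded that the barrier would combine the intrinsic cost of the transfer with the uphill energy, and that the transition state would be late.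

Now to the energies of the step. Unless something else is named, an energy here is an electronic energy with zero-point energy at M06-2X/def2-TZVP on geometries from B3LYP-D3(BJ)/def2-SVP in the gas phase and a barrier is counted from the reactant at its lowest located minimum. The step carries a 10.7 kcal/mol reaction energy in electronic energy with zero-point energy between the reactant and the product, each at its lowest located minimum at M06-2X/def2-TZVP//B3LYP-D3(BJ)/def2-SVP in the gas phase. The climb to the saddle point is the quantity the question asks for. Keeping the structures of the saddle point and of the minima on both sides as B3LYP-D3(BJ)/def2-SVP gave them, the barrier in electronic energy with zero-point energy above the reactant at its lowest located minimum in the gas phase is 27.2 kcal/mol at B3LYP-D3(BJ)/def2-SVP, 26.7 kcal/mol at PBE0-D3(BJ)/def2-TZVP, 31.4 kcal/mol at ωB97X-D/6-311+G(d,p), 31.2 kcal/mol at ωB97X-D/def2-TZVP and 30.9 kcal/mol at M06-2X/def2-TZVP. The blind forecast of 40.0 kcal/mol for the barrier in electronic energy with zero-point energy above the reactant at its lowest located minimum at M06-2X/def2-TZVP//B3LYP-D3(BJ)/def2-SVP in the gas phase was 9.1 kcal/mol too high.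

Next come the distances of the hydrogen in transit. The carbon-hydrogen bond that breaks opens with H5-C5 measuring 1.11 Å at the reactant end of the path and stretches to H5-C5 measuring 1.39 Å at the transition state. The forecast of 1.42 Å for H5-C5 was 0.03 Å too long, which counts as a hit. The oxygen side ends in H5-O8 measuring 0.97 Å at the product end of the path, having passed through H5-O8 measuring 1.24 Å at the transition state. The forecast of 1.22 Å for H5-O8 was 0.02 Å too short, which counts as a hit.

The electronic structure of the moving unit comes next. The bond orders are of Wiberg's kind, in the IAO basis and the charges are IAO charges, at B3LYP-D3(BJ)/def2-SVP. The charge on the hydrogen runs from 0.14 e on H5 at the reactant end of the path to 0.27 e on H5 at the transition state. The methyl carbon runs from -0.39 e on C5 at the reactant end of the path to -0.46 e on C5 at the transition state. The oxygen runs from -0.43 e on O8 at the reactant end of the path to -0.44 e on O8 at the transition state.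

The bonds of the cyclic arrangement can now be read one by one. For the two bonds to the hydrogen, the calculation has H5-C5 with a bond order of 0.43 and H5-O8 with a bond order of 0.42. The carbon skeleton carries C5-C4 with a bond order of 1.37, C4-C1 with a bond order of 1.35 and C1-C2 with a bond order of 1.36. The oxygen end of the skeleton has C2-O8 with a bond order of 1.39.

How far have the bonds come? H5-C5 stands at 56% of its change in bond order, and H5-O8 stands at 52% of its change in bond order. On average the two forming and breaking bonds stand at 54% of their change in bond order. At the transition state, H5-C5 and H5-O8 are about equally far along. Along the path the bonds change in one stage. The blind forecast that the transition state would be late does not hold: the transition state is central.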